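Problem. Ethylhydrazine `CCNN` gives off methane in one step: `[NH2:7][NH:6][CH2:4][CH3:3]>>[H]/[N:7]=[NH+:6]\[CH2-:4].[CH4:3]`. How high is the barrier, and where between reactant and products does the transition state stand? On the convention of the answer: energies are given in electronic energy at B3LYP-D3/TZVP in the gas phase, unless something else is named, and a barrier is counted from the reactant as the data set optimised it on its own. The energies are the RGD1 data set's own, at B3LYP-D3/TZVP; the set assigned the saddle point to this reaction with a trained classifier and reports no path followed from it at a DFT level; bond orders and charges are ours, at B3LYP-D3(BJ)/def2-SVP on the data set's geometries.

Solution. The drawn structures fix the bonds. In the reactant, the methyl carbon C3 is bonded to the methylene carbon C4, C4 to N6, N6 to the terminal nitrogen N7, and N7 bears H7. In the products, C3 and H7 belong to methane `[CH4:3]`, and what remains is `[H]/[N:7]=[NH+:6]\[CH2-:4]`, drawn with a positive formal charge on N6 and a negative one on C4. So C4-C3 breaks, N7-H7 breaks, and C3-H7 forms. The bond N6-N7 rises to a double bond in the drawing. The atoms H7, N7, N6, C4 and C3 make up a ring of five at the saddle point.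

The question of the height comes next. The forecaster reasoned that the charge-separated product would hold a great deal of energy, since it saw no group that could steady the negative carbon apart from the neighbouring positive nitrogen. It reasoned that the methyl group would give no help and would only take up the hydrogen. From this the forecaster concluded that the barrier should be very high, above what it would assign to related fragmentations with better steadied products.

For the energy difference of the two sides the calculation gives a reaction energy of 28.5 kcal/mol in electronic energy at B3LYP-D3/TZVP in the gas phase (between the molecules of the two sides, each as the data set optimised it on its own). For the climb it gives a barrier of 72.2 kcal/mol in electronic energy at B3LYP-D3/TZVP in the gas phase (above the reactant as the data set optimised it on its own). On the height: the blind forecast of 82.0 kcal/mol for the barrier in electronic energy at B3LYP-D3/TZVP in the gas phase (above the reactant as the data set optimised it on its own) came out 9.8 kcal/mol too high. For the back reaction, methane adding to the other product, the calculation gives a reverse barrier of 43.7 kcal/mol in electronic energy at B3LYP-D3/TZVP in the gas phase (above the separate products, each as the data set optimised it on its own).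

Now the geometry of the saddle point. The forecaster expected the carbon-carbon bond to be stretched a long distance toward breaking, because it held that the costly product should push the saddle point toward the product side. It expected the new bond from carbon to hydrogen to be partly made at a correspondingly stretched length.

The calculation gives lengths of 1.49 Å for C3-H7 and 2.50 Å for C4-C3 and 1.25 Å for N7-H7 at the transition state. On the forming bond: the forecast of 1.45 Å for C3-H7 came out 0.04 Å too short, which counts as a hit. On the breaking carbon-carbon bond: the forecast of 2.20 Å for C4-C3 came out 0.30 Å too short.

What remains is how far each bond has come, and that needs a definition: bond orders are Wiberg bond orders in the IAO basis and charges are IAO charges, at B3LYP-D3(BJ)/def2-SVP on the data set's geometries. On the two breaking bonds: C4-C3 has made 62% of its change in bond order at the transition state, and N7-H7 has made 42% of its change in bond order. The comparison of these two is a fact of the calculation: at the transition state, N7-H7 is less advanced than C4-C3. For the forming bond, C3-H7 has made 42% of its change in bond order at the transition state. The two bonds of the remaining chain show a bond order of 1.42 for C4-N6 and a bond order of 1.11 for N6-N7. The departing methyl carbon carries a charge of -0.61 e on C3, and its former neighbour carries a charge of -0.18 e on C4. Over the whole ring, the three forming and breaking bonds have made 49% of their change in bond order on average, and the calculation gives a synchronicity of 0.86 at the transition state. On the position asked for in the problem: the transition state is central.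

In short: a barrier of 72.2 kcal/mol in electronic energy at B3LYP-D3/TZVP in the gas phase (above the reactant as the data set optimised it on its own); a central transition state.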